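In `N#C[S@:6](=O)[O:7][CH2:5][C:8]#[CH:9]` the sulfur S6 carries a cyano group and a doubly bonded oxygen, and it is joined through O7 to the methylene carbon C5. Next to C5 stands the alkyne, with C8 on the inside and the terminal C9 bearing a hydrogen.

What does the arrow do to these atoms? The whole reaction is `N#C[S@:6](=O)[O:7][CH2:5][C:8]#[CH:9]>>N#C[S@@:6](=O)([CH:9]=[C:8]=[CH2:5])=[O:7]`. C9-S6 forms and C5-O7 breaks, and the reacting atoms form a ring of five atoms at the transition state. C8-C5 rises to a double bond, and O7-S6 rises to a double bond. C9-C8, a triple bond on the left, is drawn double on the right. The step drawn here, read from left to right, is a [2,3] rearrangement of a propargyl sulfinate to an allenyl sulfone.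

How high should the barrier be, and which way should the energy go? The forecaster reasoned that the cyano group would lower the nucleophilicity of the sulfur lone pair. That loss should raise the barrier above the usual range for such pericyclic steps. The forecaster expected the two strong sulfur-oxygen double bonds of the sulfone to make the step clearly downhill. The allene should be somewhat less stable than the alkyne, and that should give back part of the gain.

Now the barrier itself. The level is ωB97M-V/def2-TZVP//B3LYP-D3(BJ)/def2-SVP in the gas phase and the energies are given in electronic energy, unless something else is named; a barrier is counted from the reactant at its lowest located minimum. The calculation gives a barrier of 37.5 kcal/mol in electronic energy above the reactant at its lowest located minimum at ωB97M-V/def2-TZVP//B3LYP-D3(BJ)/def2-SVP in the gas phase. The blind forecast of 26.0 kcal/mol for the barrier in electronic energy above the reactant at its lowest located minimum at ωB97M-V/def2-TZVP//B3LYP-D3(BJ)/def2-SVP in the gas phase was 11.5 kcal/mol too low.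

What happens when the bare electronic energy gives way to other kinds of energy? The ladder starts with a barrier of 36.1 kcal/mol in electronic energy with zero-point energy above the reactant at its lowest located minimum at ωB97M-V/def2-TZVP//B3LYP-D3(BJ)/def2-SVP in the gas phase. Its next rung holds a barrier of 35.8 kcal/mol in enthalpy above the reactant at its lowest located minimum at ωB97M-V/def2-TZVP//B3LYP-D3(BJ)/def2-SVP in the gas phase. Then comes a barrier of 37.1 kcal/mol in free energy (harmonic, 1 atm) above the reactant at its lowest located minimum at ωB97M-V/def2-TZVP//B3LYP-D3(BJ)/def2-SVP in the gas phase. The low modes enter with a barrier of 36.6 kcal/mol in free energy (low modes after Grimme, 1 atm) above the reactant at its lowest located minimum at ωB97M-V/def2-TZVP//B3LYP-D3(BJ)/def2-SVP in the gas phase. The standard state of a free energy fixes the pressure or the concentration at which every species is counted, and for a dissolved species that is a set concentration. On that footing the harmonic count gives a barrier of 37.1 kcal/mol in free energy (harmonic, 1 M) above the reactant at its lowest located minimum at ωB97M-V/def2-TZVP//B3LYP-D3(BJ)/def2-SVP in the gas phase. The final rung holds a barrier of 36.6 kcal/mol in free energy (low modes after Grimme, 1 M) above the reactant at its lowest located minimum at ωB97M-V/def2-TZVP//B3LYP-D3(BJ)/def2-SVP in the gas phase.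

From where is all this counted? Every barrier so far starts from the reactant at its lowest located minimum. The minimum at the reactant end of the path is a starting point of its own. Counted from there, the calculation has a barrier of 35.0 kcal/mol in electronic energy above the minimum at the reactant end of the path at ωB97M-V/def2-TZVP//B3LYP-D3(BJ)/def2-SVP in the gas phase.

Where does the step lead? The step closes with a reaction energy in electronic energy between the separate, relaxed molecules of the two sides at ωB97M-V/def2-TZVP//B3LYP-D3(BJ)/def2-SVP in the gas phase that comes to -10.1 kcal/mol. The blind forecast of -20.0 kcal/mol for the reaction energy in electronic energy between the separate, relaxed molecules of the two sides at ωB97M-V/def2-TZVP//B3LYP-D3(BJ)/def2-SVP in the gas phase was 9.9 kcal/mol too low. The path has a reaction energy in electronic energy between the minima at the two ends of the path at ωB97M-V/def2-TZVP//B3LYP-D3(BJ)/def2-SVP in the gas phase that comes to -12.6 kcal/mol. The same path also carries a reaction energy in electronic energy between the minima at the two ends of the path at B3LYP-D3(BJ)/def2-SVP in the gas phase that comes to -0.2 kcal/mol.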